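Start with the groups on the reacting atoms in the step as drawn, `O=[C:8](O)[NH2:9].N/[N:4]=[CH:6]\O>>N[N:4]([C:8](=O)O)[C@H:6](O)[NH2:9]`. Steps of two public data sets, computed anew, with the same pattern of forming, breaking and order-changing bonds between the same elements make up its class. What do you see in the left-hand molecule? C8 carries a doubly bonded oxygen and a hydroxyl group, and N9, an amino nitrogen with two hydrogens, is bonded to it as well. And in the right-hand molecule? N4 and C6 are joined by a double bond. N4 carries an amino group of its own, and C6 carries a hydroxyl group and one hydrogen. Neither molecule is drawn with a formal charge, and neither contains a ring.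

Which bonds change? Read the labels across the arrow. N9 stands on C8 at the left and on C6 at the right, so C8-N9 breaks and N9-C6 forms. C8 and N4 share no bond at the left and share one at the right, so C8-N4 forms. And the double bond? C6-N4 drops to a single bond. What of the other groups? The doubly bonded oxygen and the hydroxyl group on C8, the hydroxyl group on C6 and the amino group on N4 stand in none of the bonds that change. How are the reacting atoms linked at the saddle point? N9, C6, N4 and C8 form a ring of four atoms there. What is new in the product? N4 now bears three neighbours: its amino group, C6 and C8. C6 now bears N9, N4, its hydroxyl group and its hydrogen, four different neighbours, and it is drawn as a stereocentre.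

Barriers from the separated molecules, in electronic energy, in the gas phase, on geometries optimised at B3LYP-D3(BJ)/def2-SVP. -1.0 kcal/mol: by so much this step's barrier moves from M06-2X/def2-TZVP, 41.2 kcal/mol, to ωB97M-V/def2-TZVP, 40.2 kcal/mol. For that change the class's median is -0.8 kcal/mol over 106 steps computed alike; eight of ten lie between -1.7 kcal/mol and 0.0 kcal/mol; this step lies inside that span. Add the class's median to a barrier at M06-2X/def2-TZVP: in eight of ten or more of these steps the sum lay within 0.9 kcal/mol of the barrier at ωB97M-V/def2-TZVP; on a next step of the class allow for as much. For this step the sum is 40.4 kcal/mol and the barrier at ωB97M-V/def2-TZVP 40.2 kcal/mol: 0.2 kcal/mol apart, within the allowance; without the median added the miss is 1.0 kcal/mol; this step is one of the 106 steps counted.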